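Picture what the forecaster had to work with: the drawn structures, the list of bonds that change, and the questions to be answered. What it did not have was any number from the calculation. You stand in the same place for a moment, so look at the reactant, `C[C:7](=O)[CH2:3][CH:5](N)[C:2](N)=O`. An acetyl group hangs on C3 through its carbonyl carbon C7. A carboxamide group hangs on C5 through its carbonyl carbon C2, and C5 also bears an amino group. The products are `N[CH:5]=[CH2:3]` and `C[C:7](=O)[C:2](N)=O`. Set the two sides next to each other and read off the changes. C3-C7 breaks. C5-C2 breaks. C2-C7 forms, joining the two carbonyl carbons. C5-C3 rises to a double bond. The four reacting atoms form a ring of four at the transition state.

How did the forecast run from there? The forecaster reasoned that a four-centre exchange of this kind is electronically unfavourable and should carry a very high barrier. It thought the amino group on C5 could stabilise cationic character there, and that the two acyl groups should leave more readily than alkyl groups would. The forecaster concluded that these features should take something off the barrier without making it small. For the geometry, the forecaster pictured something like an acyl shift. It reasoned that the amino group should make C5-C2 the easier bond to loosen, so that C2 would swing toward C7. It expected C2-C7 to be only partly made, longer than a normal single bond but clearly bonding. It expected C3-C7 to be substantially stretched. The forecaster reasoned that an energetically costly reaction with strongly stretched breaking bonds should have a late transition state.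

The saddle point and the energies are the RGD1 data set's: electronic energies at B3LYP-D3/TZVP in the gas phase, each side as the set optimised it, each molecule on its own. The set assigned the saddle point to this reaction with a trained classifier and reports no path followed from it at a DFT level. Bond orders (Wiberg, IAO basis) and IAO charges are ours, at B3LYP-D3(BJ)/def2-SVP on the set's geometries.

Where do the atoms of the ring stand at the saddle point? Take the new bond between the carbonyl carbons: the optimised geometry has C2-C7 measuring 1.96 Å at the transition state. The forecast of 2.00 Å for C2-C7 was 0.04 Å too long, which counts as a hit. Next comes the bond that ties the acetyl group to the chain, and here you find C3-C7 measuring 1.57 Å. On this distance, the forecast of 2.20 Å for C3-C7 was 0.63 Å too long. For the carboxamide side, C5-C2 at the transition state, 2.36 Å, is longer than C3-C7, 1.57 Å.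

How far has each bond come in bond order? C5-C2 has made 81% of its change in bond order at the transition state, and C2-C7 has made 52% of its change in bond order. C3-C7 has made 13% of its change in bond order. On average the three forming and breaking bonds stand at 49% of their change in bond order. As for the position of the transition state, the blind forecast that the transition state would be late does not hold: the saddle point is central.

Now the energies. The products lie at a reaction energy of 23.7 kcal/mol. For the back reaction there is a 37.4 kcal/mol reverse barrier above the separate products. And how high is the forward climb? The computed answer is a barrier of 61.2 kcal/mol above the reactant. The blind forecast of 92.0 kcal/mol for the barrier was 30.8 kcal/mol too high.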